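`CC(=O)c1ccc([C@H:1]2[CH2:2][CH:4]=[N:6]2)cc1`

A step to keep for later. An aryl group sits directly on C1: a benzene ring with an acetyl group para to the ring carbon bonded to C1. C1 also bears one hydrogen. Its neighbour C2 is a methylene carbon, C4 bears one hydrogen, and N6 bears neither hydrogen nor substituent. The reaction as drawn is `CC(=O)c1ccc([C@H:1]2[CH2:2][CH:4]=[N:6]2)cc1>>CC(=O)c1ccc(/[CH:1]=[N:6]/[CH:4]=[CH2:2])cc1`. The step drawn here, read from left to right, is a four-electron ring opening of a 1-azetine.

Now the reactant, `CC(=O)c1ccc([C@H:1]2[CH2:2][CH:4]=[N:6]2)cc1`. Its four-membered ring runs C1, C2, C4, N6 and back to C1, with one double bond in it, between C4 and N6. The nitrogen is an imine nitrogen, bonded to C1 by a single bond and to C4 by the double bond. C1 and C2 are the two saturated ring carbons, and C1 is the one stereocentre of the molecule as drawn. The bond C2-C1 lies across the ring from C4-N6. The acetyl group and the benzene ring are drawn unchanged on both sides, and every hydrogen stays on its carbon.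

Now the bonds. C2-C1 breaks, and the ring is open. C2-C4 rises to a double bond, N6-C1 rises to a double bond, and C4-N6 drops to a single bond. The product, `[CH2:2]=[CH:4]/[N:6]=[CH:1]/c1ccc(C(C)=O)cc1`, is an open chain with C2 as a methylene end on C4, and with N6 between C4 and C1. C1 now bears the aryl group and its hydrogen, and the new N6-C1 double bond is drawn trans, with the aryl group and C4 on opposite sides. With C1 trigonal, the stereocentre of the reactant is gone.

Electronic energies in the gas phase, barriers from the reactant at its lowest located minimum; both levels on geometries from B3LYP-D3(BJ)/def2-SVP. At B3LYP-D3(BJ)/def2-SVP this step's barrier is 26.2 kcal/mol, at B3LYP-D3(BJ)/def2-TZVP 24.8 kcal/mol: a move by -1.4 kcal/mol. Of its class 328 steps are computed alike: for them that move has a median of -1.3 kcal/mol, and eight of ten lie between -1.7 kcal/mol and -0.7 kcal/mol: this step lies inside that span. The barrier at B3LYP-D3(BJ)/def2-SVP with the class's median added came within 0.6 kcal/mol of the barrier at B3LYP-D3(BJ)/def2-TZVP in eight of ten or more of these steps: allow for as much on a next step of the class. Held against this step: the sum, 24.9 kcal/mol, lies 0.1 kcal/mol from the barrier at B3LYP-D3(BJ)/def2-TZVP, 24.8 kcal/mol: inside the allowance.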